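Which groups sit on or next to the reacting atoms of `C[CH2:1][C:7](=O)[C@@H:6](N)[CH:3]=O>>N[CH:6]=[C:7]=O.C[CH2:1][CH:3]=O`? C6 is the stereocentre of the reactant and bears an amino group and one hydrogen. On one side it is bonded to C3, the carbon of an aldehyde group. On the other side it is bonded to C7, a ketone carbon. C7 also carries C1, the methylene carbon of an ethyl group. The reactant is therefore a chain of five carbons, with the amino group on the carbon between its two carbonyl groups. All three molecules of the reaction are neutral as drawn.

What is called its class here: steps of two public data sets, computed anew, whose bonds form, break and change in order between the same elements and in the same pattern as this one's.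

What does the one reactant become? It gives two molecules: `NC=C=O`, a ketene that carries an amino group, and `CCC=O`, propanal.

Which bonds change, and between which atoms? C6-C3 breaks, which takes the aldehyde group off the chain. C1-C7 breaks, which takes the ethyl group off the ketone carbon. C1-C3 forms, and it joins that ethyl group to the aldehyde carbon. C6-C7 rises to a double bond.

What does each reacting atom bear in the end? C3 keeps its oxygen and its hydrogen and now bears the ethyl group. C7 keeps its oxygen and now has C6 as its only carbon neighbour, doubly bonded. C6 keeps its amino group and its hydrogen, and the stereocentre is gone.

How are these atoms arranged at the saddle point? There the reacting atoms C1, C3, C6 and C7 form a ring of four atoms.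

Electronic energies in the gas phase, barriers from the minimum at the reactant end of the path; both levels on geometries from B3LYP-D3(BJ)/def2-SVP.

This step's barrier is 82.4 kcal/mol at M06-2X/def2-TZVP and 83.3 kcal/mol at ωB97M-V/def2-TZVP: it moves by +0.9 kcal/mol.

Eight of ten of the 413 steps of its class computed alike show a move between -0.9 kcal/mol and +1.7 kcal/mol, with a median of +0.6 kcal/mol: this step lies inside that span.

Add the class's median to a barrier at M06-2X/def2-TZVP: in eight of ten or more of these steps the sum lay within 1.5 kcal/mol of the barrier at ωB97M-V/def2-TZVP; on a next step of the class allow for as much.

This step's own sum, 83.0 kcal/mol, misses its barrier at ωB97M-V/def2-TZVP by 0.3 kcal/mol: within the allowance; without the median added the miss is 0.9 kcal/mol; this step is itself among the 413 steps counted.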